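On seeing `COC(=O)C[C:9]#[N+:5][S-:7].c1ccc([C:1]#[CH:3])nc1>>COC(=O)C[c:9]1[n:5][s:7][cH:3][c:1]1-c1ccccn1`, what did the forecaster think of first? The forecaster thought of a fragile reactant at high energy, one that would lose sulfur readily. It reasoned that such a molecule should add fast to an activated alkyne, and it expected a low barrier. It judged the pyridyl ring a moderate activator of the triple bond.

Which atoms take part? As drawn, from left to right, this step is a 1,3-dipolar cycloaddition of a nitrile sulfide to an alkyne. Partner A is `COC(=O)C[C:9]#[N+:5][S-:7]`, which bears N5, S7 and C9, and partner B is `[CH:3]#[C:1]c1ccccn1`, which bears C1 and C3. In the drawing N5 stands between C9 and S7, and a methylene arm links C9 to the ester group. The pyridine ring stands on C1, and C3 carries a hydrogen. C9 joins C1 and S7 joins C3, so a ring closes through N5.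

How long should the two new bonds be at the transition state? The forecaster reasoned that sulfur forms long bonds in any case. It expected S7-C3 to stand clearly beyond a typical forming carbon-carbon distance. C9-C1 should be the closer contact of the two.

Where on the path should the transition state lie? The forecaster judged the ring closure strongly exothermic. It inferred from this an early transition state, with both forming bonds still long.

Does the path pause anywhere on the way to the product? Along the path the bonds change in one stage.

Now the contact distances. Between the two carbon ends the calculation has C9-C1 measuring 2.37 Å at the transition state, and then C9-C1 measuring 1.45 Å at the product end of the path. The blind forecast of 2.25 Å for C9-C1 at the transition state was 0.12 Å too short, which counts as a hit. On the sulfur side the optimised structure has S7-C3 measuring 2.62 Å, and then S7-C3 measuring 1.71 Å at the product end of the path. The blind forecast of 2.55 Å for S7-C3 at the transition state was 0.07 Å too short, which counts as a hit.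

How far have the bonds come? By bond order is meant the Wiberg bond order in the IAO basis, by charge the IAO charge, at B3LYP-D3(BJ)/def2-SVP. The forming pair stands at a C9-C1 bond order of 0.20 at the transition state and an S7-C3 bond order of 0.28. The two triple bonds of the drawing stand at a C9-N5 bond order of 2.24 and a C1-C3 bond order of 2.55. The sulfur atom carries -0.15 e on S7 at the reactant end of the path and then 0.04 e on S7 at the transition state. C9-C1 has made 17% of its change in bond order, and S7-C3 has made 22% of its change in bond order. On average the two forming bonds stand at 19% of their change in bond order. The blind forecast that the transition state would be early holds: this is an early transition state.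

What does the shape of the transition state cost? Energies enter here, and their convention comes with them: unless something else is named, an energy here is an electronic energy at PBE0-D3(BJ)/def2-TZVP on geometries from B3LYP-D3(BJ)/def2-SVP in the gas phase, and a barrier is counted from the separated molecules. The electronic distortion energy of partner A at B3LYP-D3(BJ)/def2-SVP in the gas phase, 12.5 kcal/mol, is larger than that of partner B, 8.9 kcal/mol. Facing these costs stands an electronic interaction energy of -21.3 kcal/mol between the two distorted partners at the transition state at B3LYP-D3(BJ)/def2-SVP in the gas phase.

Which pair of frontier orbitals stands closer? Partner A has the HOMO of partner A at -5.8 eV at B3LYP-D3(BJ)/def2-SVP and the LUMO of partner A at -0.6 eV at B3LYP-D3(BJ)/def2-SVP. Partner B has the HOMO of partner B at -6.9 eV at B3LYP-D3(BJ)/def2-SVP and the LUMO of partner B at -1.5 eV at B3LYP-D3(BJ)/def2-SVP. The gap from the HOMO of partner B to the LUMO of partner A at B3LYP-D3(BJ)/def2-SVP, 6.3 eV, is larger than the gap from the HOMO of partner A to the LUMO of partner B at B3LYP-D3(BJ)/def2-SVP, 4.4 eV.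

How much energy does the whole step release? The step as drawn comes with a reaction energy in electronic energy between the separate, relaxed molecules of the two sides at PBE0-D3(BJ)/def2-TZVP//B3LYP-D3(BJ)/def2-SVP in the gas phase that comes to -96.2 kcal/mol.

And how high is the barrier? The barrier in electronic energy above the separated molecules in the gas phase, always with the saddle point and the minima on both sides as optimised at B3LYP-D3(BJ)/def2-SVP, comes to 3.6 kcal/mol at B3LYP-D3(BJ)/def2-TZVP, 6.8 kcal/mol at M06-2X/def2-TZVP and 2.9 kcal/mol at PBE0-D3(BJ)/def2-TZVP. The blind forecast of 11.0 kcal/mol for the barrier in electronic energy above the separated molecules at PBE0-D3(BJ)/def2-TZVP//B3LYP-D3(BJ)/def2-SVP in the gas phase was 8.1 kcal/mol too high.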